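`[CH:9]#[N+:6][NH-:3].COC(=O)CC[C:2]#[CH:7]`

To begin with, trust nothing but the drawing. On the left stands a chain of three heavy atoms. C9 carries one hydrogen and is joined by a triple bond to N6, which bears the formal positive charge. N6 is joined by a single bond to N3, which carries one hydrogen and the formal negative charge. The chain has no other group on it. Its partner is a terminal alkyne. C7 is the open end, with one hydrogen on it. C2 is the inner alkyne carbon and carries the side chain, a methyl ester with two methylene groups between C2 and the ester group. That group touches neither alkyne carbon.

The reaction as drawn is `[CH:9]#[N+:6][NH-:3].COC(=O)CC[C:2]#[CH:7]>>COC(=O)CC[c:2]1[cH:9][n:6][nH:3][cH:7]1`.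

The step drawn here, read from left to right, is a 1,3-dipolar cycloaddition of a nitrile imine to an alkyne.

Now read the drawing across the arrow. C9 is bonded to C2 on the right, and N3 to C7, so C9-C2 and N3-C7 are the two new bonds. The product holds a five-membered ring with two neighbouring nitrogens. Count again, to be sure: three atoms from the chain and two from the alkyne make five. Each of the old triple bonds, C9-N6 and C2-C7, ends inside that ring. The side chain stays on C2, and the hydrogens stay on C9, N3 and C7. The drawing stops there; energies and distances must come from the calculation.

The level is B3LYP-D3(BJ)/def2-SVP in the gas phase, the energies are given in electronic energy and a barrier is counted from the complex of the two partners, unless something else is named. The bond orders are of Wiberg's kind, in the IAO basis.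

Where does the transition state lie? The transition state lies at 21% of the stretch of the path in which the bonds change. And how high does it stand? The climb comes out as a 14.1 kcal/mol barrier at B3LYP-D3(BJ)/def2-SVP in the gas phase, in electronic energy, above the complex of the two partners. Beside it stands a 15.1 kcal/mol barrier at ωB97M-V/def2-TZVP//B3LYP-D3(BJ)/def2-SVP in the gas phase, in electronic energy, above the complex of the two partners.

Is this transition state early or late? Early or late is judged here by the bond orders: on average the two forming bonds have come 17% of their way at the transition state (early under 40%, late over 60%), which makes it early; the place on the way, in per cent of the stretch, is a second measure.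

How far apart do C9 and C2 stand, and N3 and C7, and how strong are those contacts? The point at 24% of the stretch of the path in which the bonds change has an electronic energy at B3LYP-D3(BJ)/def2-SVP in the gas phase of 13.9 kcal/mol above the complex of the two partners, with 2.23 Å for C9-C2 (bond order 0.29), 2.41 Å for N3-C7 (0.24).

And what of C9-C2 and N3-C7 further along the stretch? The point at 97% of that stretch has an energy of -88.3 kcal/mol, with 1.45 Å for C9-C2 (bond order 1.23), 1.48 Å for N3-C7 (1.17).

From the point at 97% of that stretch the energy has 12.7 kcal/mol yet to fall to the minimum at the product end of the path. For the whole step the calculation gives a reaction energy of -101.0 kcal/mol at B3LYP-D3(BJ)/def2-SVP in the gas phase, in electronic energy, between the minima at the two ends of the path.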